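`[CH:1]#[N+:4][CH2-:7].CC/[CH:2]=[CH:9]/[N+](=O)[O-]>>CC[C@H:2]1[CH:1]=[N:4][CH2:7][C@@H:9]1[N+](=O)[O-]`

`[CH:1]#[N+:4][CH2-:7].O=[N+]([O-])/[CH:9]=[CH:2]/C1CC1>>O=[N+]([O-])[C@H:9]1[CH2:7][N:4]=[CH:1][C@@H:2]1C1CC1`

The pair shown is made of two reactions of a single class: from left to right as drawn, a 1,3-dipolar cycloaddition of a nitrile ylide to an alkene each time.

Same in both, the ethyl member and the cyclopropyl member: the left-hand side holds one nitrile ylide, with C1 carrying a single hydrogen and joined by a triple bond to N4, and N4 joined to the methylene carbon C7. N4 has the formal positive charge, C7 the formal negative one. Beside the ylide stands an alkene with a double bond between C2 and C9 and a nitro group on C9. Each right-hand side is a single molecule with a five-membered ring. Its ring atoms, in order, are C1, N4, C7, C9 and C2. Two bonds are new in both members: C1-C2 forms, and C7-C9 forms. C2-C9 drops to a single bond. The carbon-nitrogen triple bond of the ylide is a double bond in the ring. The formal charges on N4 and C7 are gone. The one group that changes stands on C2: an ethyl group in the ethyl member, a cyclopropyl group in the cyclopropyl member. On the left-hand side C2 is an alkene carbon bearing that group. On the right-hand side the group is on C2 again, a ring carbon bonded to C1 and C9, which puts it directly on an atom whose bonds change.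

Lower means further towards the negative; at 1.0 kcal/mol or less apart, two reaction energies are too close to call; the level B3LYP-D3(BJ)/def2-SVP and the gas phase are common to the four reaction energies; the same structures, optimised at B3LYP-D3(BJ)/def2-SVP, are used for both kinds of energy, and the harmonic frequencies come from that level; one definition serves both members: right-hand side less left-hand side, taken between the separate, relaxed molecules of the two sides; the conditions behind a free energy are an ideal gas at 1 atm for each molecule, and 298.15 K; two molecules end as one in both reactions: translation and rotation are given up for vibration, a loss of entropy that the free energy counts and the electronic energy does not.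

In electronic energy the ethyl member shows a reaction energy of -70.3 kcal/mol, the cyclopropyl member one of -67.9 kcal/mol; the ethyl member's reaction energy is the lower of the two, by 2.4 kcal/mol.

The reaction energies in free energy are -51.3 kcal/mol (the ethyl member) and -49.7 kcal/mol (the cyclopropyl member), so that the ethyl member lies 1.6 kcal/mol lower.

Subtracting the ethyl member's reaction energy from the cyclopropyl member's gives the energy of a formal exchange: the cyclopropyl member's reaction forwards, the ethyl member's backwards.

The step from electronic energy to free energy changes the reaction energy of the ethyl member by +19.0 kcal/mol and that of the cyclopropyl member by +18.2 kcal/mol: the difference goes from +2.4 kcal/mol to +1.6 kcal/mol, a change of 0.8 kcal/mol.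

In this class, where 149 pairs of 176 reactions are counted, 0.6 kcal/mol is the median size of a difference's change, 19.3 kcal/mol that of a reaction energy's shift; in eight pairs out of ten the change is 1.0 kcal/mol or less; a lower member is named in electronic energy in 115 pairs; in free energy that member stays lower in 103, gives way in none, and the call is too close in 12; this pair is part of that count.

For a pair of the class that was not counted, the difference in electronic energy is kept as the estimate in free energy, with 1.0 kcal/mol either way covering eight cases out of ten; of the 115 ranked pairs the ranking survives in 103; single reaction energies are shifted at least twice as much, 19.3 kcal/mol against 0.6 kcal/mol in the median; the 1.0 kcal/mol reflects how the differences scatter, not how accurate the harmonic treatment is.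

For this pair the rule is off by 0.8 kcal/mol, a miss within the 1.0 kcal/mol that covers eight pairs in ten; the ethyl member stays the lower member, in electronic energy and in free energy.

How often such an estimate holds was counted on some computed cases of the class; for further cases it may hold less often.

With the geometries unchanged, a better level, ωB97M-V/def2-TZVP, gives electronic reaction energies of -76.6 kcal/mol for the ethyl member and -75.0 kcal/mol for the cyclopropyl member.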